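An amide group, a methyl group and a hydroxyl group sit on or next to the reacting atoms of the single reactant in `C[CH:9]([C:6](N)=O)[NH:3][NH:7]O>>C[CH-:9]/[NH+:3]=[N:7]/O.N[CH:6]=O`. The bonds that change in this step: a carbon-hydrogen bond forms, a carbon-carbon bond breaks, a hydrogen-nitrogen bond breaks and a nitrogen-nitrogen single bond becomes a double bond; the members of its class, steps that start from one molecule, drawn from a public data set and recomputed here, share this pattern. For the class it counts which bonds change and which of them share an atom, nothing else in the molecule; no member has more than 10 non-hydrogen atoms.

What does the reactant look like at these atoms? It is an open chain with no ring. C9 carries a methyl group, one hydrogen, N3 and C6. C6 is the carbon of an amide group, with its amino group and its carbonyl oxygen. N3 carries one hydrogen and is joined to N7. N7 carries a hydroxyl group and the hydrogen H7.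

Which bonds break and which form? Two bonds break and one forms. C9-C6 breaks, and this separates the amide carbon from the chain. N7-H7 breaks. C6-H7 forms in the same step, so the hydrogen that stood on N7 ends on C6, the carbon cut from C9.

What is new in the two products? One product is formamide, in which C6 bears the former H7. The other is the fragment with both nitrogens, now joined by a double bond. In it N7 has lost its hydrogen, N3 bears a formal positive charge and C9 bears a formal negative charge.

The two barriers told here count from the minimum at the reactant end of the path; in this class one molecule passes through the saddle point; all at B3LYP-D3(BJ)/def2-SVP, geometries and harmonic frequencies too, as an ideal gas at 298.15 K and 1 atm. A free energy of activation holds more than the electronic barrier: the changes in zero-point energy and thermal enthalpy, and the entropy change times minus the temperature. This step has an electronic barrier of 59.2 kcal/mol; in free energy it stands at 54.5 kcal/mol: a correction of -4.7 kcal/mol. 51 steps counted for the class: a median correction of -5.5 kcal/mol, four in five between -6.5 kcal/mol and -4.6 kcal/mol; this step's correction lies inside that range. To estimate a further step of this class, take 5.5 kcal/mol off its electronic barrier and expect to be within 1.0 kcal/mol, as for at least four in five counted steps. Here: 53.7 kcal/mol with the median correction, 54.5 kcal/mol by the calculation: 0.8 kcal/mol apart, inside the margin. With the geometries unchanged, a better level, ωB97M-V/def2-TZVP, gives this step an electronic barrier of 66.2 kcal/mol.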